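I start with the drawing. The methyl member is `C[CH:5]=[CH2:3].O=[N+]([O-])c1cccc([C:2](=[O:10])[O:7][OH:4])c1>>C[C@H:5]1[CH2:3][O:4]1.O=[N+]([O-])c1cccc([C:2]([OH:10])=[O:7])c1`. The hydrogen member is `[CH2:3]=[CH2:5].O=[N+]([O-])c1cccc([C:2](=[O:10])[O:7][OH:4])c1>>[CH2:3]1[CH2:5][O:4]1.O=[N+]([O-])c1cccc([C:2]([OH:10])=[O:7])c1`. I look at the groups around the alkene carbons. C5 carries the methyl group in one member and a hydrogen in the other. C3 is a methylene end in both. The nitro-substituted partner carries no change at all.

Now I read off the bonds. C3-O4 and C5-O4 form, and O4 closes a ring with C3 and C5. H4-O10 forms. O4-H4 and O4-O7 break. The varied group stands directly on an atom that gains a bond.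

I have three questions. What does this one group do to the barrier? What happens to the new bond at the carbon that bears it? Do the two new bonds at O4 stay matched in each member?

I need the convention for the energies: unless something else is named, an energy here is an electronic energy at ωB97M-V/def2-TZVP on geometries from B3LYP-D3(BJ)/def2-SVP in the gas phase and a barrier is counted from the separated molecules. Now the barrier. From the hydrogen member to the methyl member the barrier in electronic energy above the separated molecules at ωB97M-V/def2-TZVP//B3LYP-D3(BJ)/def2-SVP in the gas phase goes down by 2.5 kcal/mol, from 23.3 kcal/mol to 20.8 kcal/mol.

I turn to the transition states. The bond orders are of Wiberg's kind, in the IAO basis, at B3LYP-D3(BJ)/def2-SVP. The bond to check now is C5-O4, on the carbon I changed. C5-O4 at the transition state of the methyl member, 2.11 Å, is longer than that bond at the transition state of the hydrogen member, 2.06 Å.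

Then its partner, C3-O4. I compare the pair inside each member. C3-O4 at the transition state of the methyl member, 2.08 Å, and C5-O4, 2.11 Å, are about the same. At the transition state of the methyl member, C3-O4 and C5-O4 are about equally far along. Now I do the same for the other member. C3-O4 at the transition state of the hydrogen member, 2.05 Å, and C5-O4, 2.06 Å, are about the same. At the transition state of the hydrogen member, C3-O4 and C5-O4 are about equally far along.

Now the hydrogen. H4 has to pass from O4 to O10. H4-O10 at the transition state of the methyl member, 1.64 Å, is longer than O4-H4, 1.01 Å. H4-O10 at the transition state of the hydrogen member, 1.62 Å, is longer than O4-H4, 1.01 Å.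

What about O4-O7, the bond that gives up the oxygen? At the transition state of the methyl member, O4-O7 is further along than O4-H4. O4-O7 is further along than O4-H4 at the transition state of the hydrogen member.

I set the remaining bonds side by side. The two members are about the same in the C3-O4 distance, the H4-O10 distance, the O4-H4 distance, the O4-O7 distance, the share of its change in bond order that C3-O4 has made, the share of its change in bond order that C5-O4 has made, the share of its change in bond order that H4-O10 has made, the share of its change in bond order that O4-H4 has made and the share of its change in bond order that O4-O7 has made, all at the transition state.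

Where on the path do these saddle points sit? The transition state is early in both members.

Where does the step end? The reaction energy in electronic energy between the separate, relaxed molecules of the two sides at ωB97M-V/def2-TZVP//B3LYP-D3(BJ)/def2-SVP in the gas phase for the methyl member, -51.5 kcal/mol, is lower than that for the hydrogen member, -49.5 kcal/mol.

One last look at the barrier. The barrier in electronic energy above the separated molecules at B3LYP-D3(BJ)/def2-SVP in the gas phase for the hydrogen member, 13.4 kcal/mol, is higher than that for the methyl member, 10.6 kcal/mol.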